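`C[C:1]#[N+:3][CH2-:2].COC[C:7]#[C:8]C`

Two bonds have to form in this step, C1-C7 and C2-C8, and no bond is drawn as breaking: `C[C:1]#[N+:3][CH2-:2].COC[C:7]#[C:8]C>>COC[C:7]1=[C:8](C)[CH2:2][N:3]=[C:1]1C`. The step drawn here, read from left to right, is a 1,3-dipolar cycloaddition of a nitrile ylide to an alkyne. In the ylide `C[C:1]#[N+:3][CH2-:2]`, C1 carries a methyl group and is joined to N3, N3 is joined to C2, and C2 is a methylene end. The formal charges sit on this chain, plus on N3 and minus on C2. In the alkyne `COC[C:7]#[C:8]C`, C7 and C8 are joined by a triple bond; C7 carries the methoxymethyl group and C8 a methyl group. The product `COC[C:7]1=[C:8](C)[CH2:2][N:3]=[C:1]1C` is a five-membered ring with one nitrogen atom and no formal charge. Reading round that ring, C1 is bonded to C7, C7 to C8, C8 to C2, C2 to N3, and N3 back to C1. The triple bond C1-N3 of the ylide and the triple bond C7-C8 of the alkyne each appear there as a double bond, with the methoxymethyl group still on C7 and the methyl group still on C8. C7 takes C1 as a new neighbour and C8 takes C2, so the two ends of the chain are tied to the two ends of the alkyne.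

With the structures read, the path can be followed. Throughout, energies are given in electronic energy at B3LYP-D3(BJ)/def2-SVP in the gas phase and a barrier is counted from the complex of the two partners, unless something else is named. Likewise, charges are IAO charges and bond orders are Wiberg bond orders in the IAO basis. The pairs of atoms to watch are C1 with C7 and C2 with C8. In the calculation, at 2% of the stretch of the path in which the bonds change, the electronic energy at B3LYP-D3(BJ)/def2-SVP in the gas phase is 7.9 kcal/mol above the complex of the two partners, with C1-C7 at 2.69 Å (bond order 0.06), C2-C8 at 2.90 Å (0.06). Where on this path does the transition state lie? On the computed path, the transition state lies at 28% of the stretch of the path in which the bonds change. How high is that transition state? The climb to it comes out as an 11.3 kcal/mol barrier at B3LYP-D3(BJ)/def2-SVP in the gas phase, in electronic energy, above the complex of the two partners, beside a 12.3 kcal/mol barrier at ωB97M-V/def2-TZVP//B3LYP-D3(BJ)/def2-SVP in the gas phase, in electronic energy, above the complex of the two partners. How far have the two forming bonds come at the transition state? The calculation finds that the two forming bonds have made 19% of their change in bond order at the transition state, on average: by that measure (under 40% early, over 60% late) it is early; where it lies on the way, in per cent of the stretch, is another measure. The path runs in one stage. The pairs C1 with C7 and C2 with C8 are the ones to look at again. Along the path, at 75% of the stretch of the path in which the bonds change, the electronic energy at B3LYP-D3(BJ)/def2-SVP in the gas phase is 28.7 kcal/mol below the complex of the two partners, with C1-C7 at 1.93 Å (bond order 0.77), C2-C8 at 1.87 Å (0.82). The path goes on beyond the point at 75% of that stretch: the energy there is still 58.0 kcal/mol above the minimum at the product end of the path. The step as drawn comes to a -86.7 kcal/mol reaction energy at B3LYP-D3(BJ)/def2-SVP in the gas phase, in electronic energy, between the minima at the two ends of the path.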